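`FC(F)(F)/[CH:4]=[CH:5]/[CH:7]=[CH2:9].O=C1C=C(Br)C(=O)[CH:2]=[CH:6]1`

How does the reaction of a diene with `O=C1C=CC(=O)C(Br)=C1` respond when the trifluoromethyl group on C4 of `C=C/C=C/C(F)(F)F` is exchanged for the methoxy group of `C=C/C=C/OC`? The two reactions are `FC(F)(F)/[CH:4]=[CH:5]/[CH:7]=[CH2:9].O=C1C=C(Br)C(=O)[CH:2]=[CH:6]1>>O=C1C=C(Br)C(=O)[C@@H:2]2[CH2:9][CH:7]=[CH:5][C@@H:4](C(F)(F)F)[C@H:6]12` and `CO/[CH:4]=[CH:5]/[CH:7]=[CH2:9].O=C1C=C(Br)C(=O)[CH:2]=[CH:6]1>>CO[C@H:4]1[CH:5]=[CH:7][CH2:9][C@@H:2]2C(=O)C(Br)=CC(=O)[C@H:6]12`, and nothing but that group differs. In each, two bonds form, C9-C2 and C4-C6, while C9-C7 and C5-C4 drop to single bonds, C2-C6 drops to a single bond and C7-C5 rises to a double bond. In both transition states the reacting atoms form a ring of six atoms, and both are exo. The varied group stands on C4, an atom that gains a bond; C9, at the other end of the diene, gains the other one from C2.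

How high is the barrier with each group? And at the transition state, does the change touch only the new bond at C4, or also the one at C9, and how evenly do the two new bonds grow?

What follows is electronic energy at ωB97M-V/def2-TZVP on geometries from B3LYP-D3(BJ)/def2-SVP in the gas phase wherever nothing else is named, with each barrier counted from the separated molecules. In the calculation, from the methoxy member to the trifluoromethyl member the barrier in electronic energy above the separated molecules at ωB97M-V/def2-TZVP//B3LYP-D3(BJ)/def2-SVP in the gas phase goes up by 5.0 kcal/mol, from 14.5 kcal/mol to 19.5 kcal/mol.

Now the two transition states, bond by bond. By bond order is meant the Wiberg bond order in the IAO basis, at B3LYP-D3(BJ)/def2-SVP. Start at the carbon that carries the group: how far has C4-C6 come? The share of its change in bond order that C4-C6 has made at the transition state of the trifluoromethyl member, 34%, is larger than that at the transition state of the methoxy member, 27%. And at the other end of the diene? The share of its change in bond order that C9-C2 has made at the transition state of the methoxy member, 46%, is larger than that at the transition state of the trifluoromethyl member, 37%. Within each member, at the transition state of the methoxy member, C4-C6 is less advanced than C9-C2, while at the transition state of the trifluoromethyl member, C9-C2 and C4-C6 are about equally far along. How evenly do the two bonds change? By the computed measure, the synchronicity at the transition state of the methoxy member, 0.74, is smaller than that at the transition state of the trifluoromethyl member, 0.96. Taking both new bonds at once, the mean share of their change in bond order that the two forming bonds have made at the transition state of the methoxy member, 37%, and that at the transition state of the trifluoromethyl member, 35%, are about the same, and the transition state is early in both members.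

Where does the step end? For the finished ring system, the reaction energy in electronic energy between the separate, relaxed molecules of the two sides at ωB97M-V/def2-TZVP//B3LYP-D3(BJ)/def2-SVP in the gas phase for the trifluoromethyl member, -46.2 kcal/mol, is lower than that for the methoxy member, -40.1 kcal/mol. Read beside the first pair of barriers, the barrier in electronic energy above the separated molecules at B3LYP-D3(BJ)/def2-SVP in the gas phase for the methoxy member, 7.3 kcal/mol, is lower than that for the trifluoromethyl member, 12.0 kcal/mol.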